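The chain of three nitrogen atoms in `C/[N:2]=[N+:4](\C)[N-:8]c1ccc(F)cc1` has two unlike ends. N2 bears a methyl group and is drawn with a double bond to N4. N4, the middle atom, bears the second methyl group and a formal positive charge. N8 bears the fluorophenyl group and a formal negative charge. The alkyne `[CH:7]#[C:5]Br` has two unlike ends as well: C5 bears the bromine atom and C7 bears the hydrogen atom.

What has to happen between them? Each end of the chain takes one alkyne carbon, and the product is a ring of five atoms: N2, N4, N8, C5 and C7. Two bonds form on each path. In both products N2-N4 drops to a single bond and C5-C7 drops to a double bond.

Which way round can the alkyne meet the chain? Path 2 forms N2-C5 and N8-C7 and leads to `C[N:2]1[C:5](Br)=[CH:7][N:8](c2ccc(F)cc2)[N:4]1C`, with the bromine on the carbon bonded to N2. Its labelled reaction is `C/[N:2]=[N+:4](\C)[N-:8]c1ccc(F)cc1.Br[C:5]#[CH:7]>>C[N:2]1[N:4](C)[N:8](c2ccc(F)cc2)[CH:7]=[C:5]1Br`. Path 1 forms N2-C7 and N8-C5 and leads to `C[N:2]1[CH:7]=[C:5](Br)[N:8](c2ccc(F)cc2)[N:4]1C`, with the bromine on the carbon bonded to the aryl-bearing N8. Its labelled reaction is `C/[N:2]=[N+:4](\C)[N-:8]c1ccc(F)cc1.Br[C:5]#[CH:7]>>C[N:2]1[N:4](C)[N:8](c2ccc(F)cc2)[C:5](Br)=[CH:7]1`. On path 2 the hydrogen-bearing C7 ends up bonded to N8, and on path 1 it ends up bonded to N2.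

What should the structures alone lead one to expect? The forecaster reasoned that N8 would be the nucleophilic end of the chain. It reasoned that N2 would be the less nucleophilic end. It thought that the bromine would polarise the alkyne and that the empty frontier orbital would be concentrated on C7. The forecaster argued that the best electronic match would be N8 with C7 and N2 with C5. It also reasoned that path 1 would bring the bromine close to the fluorophenyl ring. The forecaster expected that path 2 would have the lower barrier.

The level is ωB97M-V/def2-TZVP//B3LYP-D3(BJ)/def2-SVP in the gas phase and the energies are given in electronic energy, unless something else is named; a barrier is counted from the separated molecules. The blind forecast that path 2 would have the lower barrier does not hold: the barrier in electronic energy above the separated molecules at ωB97M-V/def2-TZVP//B3LYP-D3(BJ)/def2-SVP in the gas phase on path 2, 15.3 kcal/mol, and that on path 1, 15.3 kcal/mol, are about the same.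

How do the two paths stand against each other? Path 2 and path 1 lie too close to name a winner. In the calculation, the barrier in electronic energy above the separated molecules at ωB97M-V/def2-TZVP//B3LYP-D3(BJ)/def2-SVP in the gas phase of path 1 and that of path 2 lie 0.0 kcal/mol apart, which counts as about the same.

What do the two saddle points look like? Each holds the same five reacting atoms. By bond order is meant the Wiberg bond order in the IAO basis, by charge the IAO charge, at B3LYP-D3(BJ)/def2-SVP. The transition state is early in both paths.

How far have the new bonds come on path 2? N2-C5 has covered 32% of the way to its product bond order at the transition state of path 2, and N8-C7 has covered 29% of the way to its product bond order. At the transition state of path 2, N2-C5 and N8-C7 are about equally far along.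

And on path 1, where the same two nitrogen ends meet the opposite carbons? N2-C7 has covered 35% of the way to its product bond order at the transition state of path 1, and N8-C5 has covered 24% of the way to its product bond order.

Do the alkyne carbons differ between the two saddle points? Path 2 shows C5 with a charge of -0.17 e at the transition state of path 2 and C7 with a charge of -0.23 e. Path 1 shows C7 with a charge of -0.20 e at the transition state of path 1 and C5 with a charge of -0.21 e. Turning to the ends of the chain, the two paths are about the same in the charge on N2 and the charge on N8, all at the transition state.

What of the two products? As drawn, the rings differ in where the bromine and the hydrogen sit. The reaction energy in electronic energy between the separate, relaxed molecules of the two sides at ωB97M-V/def2-TZVP//B3LYP-D3(BJ)/def2-SVP in the gas phase on path 2, -61.4 kcal/mol, is lower than that on path 1, -59.1 kcal/mol.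

One question remains, on the level at which the geometries were optimised. The barrier in electronic energy above the separated molecules at B3LYP-D3(BJ)/def2-SVP in the gas phase on path 2, 11.4 kcal/mol, and that on path 1, 11.2 kcal/mol, are about the same.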